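`C/[C:4](CC#N)=[S+:3]\[O-:5].FC(F)(F)[C:2]#[CH:7]>>C[C@:4]1(CC#N)[S:3][O:5][CH:7]=[C:2]1C(F)(F)F`

`C/[C:4](CC#N)=[S+:3]\[O-:5].c1coc([C:2]#[CH:7])n1>>C[C@:4]1(CC#N)[S:3][O:5][CH:7]=[C:2]1c1ncco1`

The pair shown is made of two reactions of a single class: from left to right as drawn, a 1,3-dipolar cycloaddition of a sulfine (a thiocarbonyl oxide) to an alkyne each time.

The trifluoromethyl member and the oxazol-2-yl member start from the same sulfine: C4 carries a methyl group and a cyanomethyl group and is double-bonded to S3, and S3 holds O5, with a plus charge on S3 and a minus charge on O5. On the left-hand side, each sulfine has a terminal alkyne beside it, with a hydrogen on C7 and the varied group on C2. On the right-hand side of each reaction stands one molecule, a ring of five atoms: C4, S3, O5, C7 and C2. Two bonds form, C4-C2 and O5-C7. C4-S3 drops to a single bond, and C2-C7 drops to a double bond. No bond is cut outright, and the formal charges on S3 and O5 are gone. The one group changed is the one on C2: a trifluoromethyl group in the trifluoromethyl member, an oxazol-2-yl ring joined through its carbon between oxygen and nitrogen in the oxazol-2-yl member. On the left it sits on an alkyne carbon, an atom whose own bonds change. On the right it sits on that same atom, now a ring carbon, next to C4 and C7 and further off from S3 and O5.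

One definition serves both members: right-hand side less left-hand side, taken between the separate, relaxed molecules of the two sides; only the level changes; the reaction energies stay electronic and in the gas phase; at neither level is a structure relaxed again: reactants and products stand as optimised at B3LYP-D3(BJ)/def2-SVP; reaction energies are ranked with their signs, the more negative being the lower, and not ranked at 1.0 kcal/mol or less apart. For the reaction energy at B3LYP/def2-SVP the calculation returns -61.8 kcal/mol for the trifluoromethyl member and -60.7 kcal/mol for the oxazol-2-yl member; the trifluoromethyl member's reaction energy is the lower of the two, by 1.1 kcal/mol. At B3LYP-D3(BJ)/def2-SVP the reaction energy of the trifluoromethyl member is -70.0 kcal/mol and that of the oxazol-2-yl member -69.6 kcal/mol; the two differ by 0.4 kcal/mol: too close to call. The difference, the oxazol-2-yl member's reaction energy less the trifluoromethyl member's, is itself a reaction energy: that of a formal exchange, the oxazol-2-yl member's reaction run forwards and the trifluoromethyl member's run backwards. The shifts from B3LYP/def2-SVP to B3LYP-D3(BJ)/def2-SVP are -8.2 kcal/mol (the trifluoromethyl member) and -8.9 kcal/mol (the oxazol-2-yl member); the difference was +1.1 kcal/mol and becomes +0.4 kcal/mol: a change of 0.7 kcal/mol. The count for this class covers 566 pairs built from 461 reactions: one reaction energy shifts by 8.4 kcal/mol and a pair's difference by 0.7 kcal/mol (median sizes); in eight pairs out of ten the difference changes by 1.3 kcal/mol at most; of 429 pairs with a lower member at B3LYP/def2-SVP, that member is still the lower at B3LYP-D3(BJ)/def2-SVP in 390, the other one in 1, and the call is too close in 38; this pair was itself counted. If the pair is a new one of this class, estimate the difference at B3LYP-D3(BJ)/def2-SVP by the one at B3LYP/def2-SVP; eight times out of ten the two lie within 1.3 kcal/mol; of the 429 ranked pairs the ranking survives in 390; single reaction energies are shifted at least twice as much, 8.4 kcal/mol against 0.7 kcal/mol in the median; whether either level is right in itself, these counts do not say. This pair: a change of 0.7 kcal/mol in the difference, within the 1.3 kcal/mol that covers eight pairs in ten; at B3LYP/def2-SVP the lower reaction energy belongs to the trifluoromethyl member; at B3LYP-D3(BJ)/def2-SVP the call is too close.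

How often such an estimate holds was counted on some computed cases of the class; for further cases it may hold less often.

The def2-SVP basis is too small for the bonds of oxidised sulfur. With the geometries unchanged, a better level, ωB97M-V/def2-TZVP, gives reaction energies of -57.4 kcal/mol for the trifluoromethyl member and -57.6 kcal/mol for the oxazol-2-yl member.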